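Which bonds have to be made and broken in `CC(=O)/[CH:7]=[N+:2](\C)[CH2-:9].N#CC[CH:6]=[CH2:5]>>CC(=O)[C@H:7]1[N:2](C)[CH2:9][CH2:5][C@@H:6]1CC#N`, and what barrier does this step carry? As drawn, from left to right, this step is a 1,3-dipolar cycloaddition of an azomethine ylide to an alkene. Two bonds have to be made, C7-C6 and C9-C5, each joining a carbon of the ylide to a carbon of the alkene. No bond has to be broken outright; C6-C5, the double bond of the alkene, drops to a single bond, as does C7-N2, the double bond of the ylide. The azomethine ylide is a chain of three atoms: C7, N2 and C9. N2 stands in the middle, carries a methyl group and the formal positive charge, and is drawn with a double bond to C7. C7 carries one hydrogen and an acetyl group, attached through its carbonyl carbon. C9 is a methylene end with the formal negative charge. The alkene is an open-chain nitrile. C5 is its unsubstituted methylene end, and C6 carries one hydrogen and a cyanomethyl group. The pairing of atoms thus puts the acetyl-bearing carbon of the ylide on the substituted carbon of the alkene, and methylene end on methylene end. New in the product is a five-membered ring of N2, C7, C6, C5 and C9, with both formal charges gone and a neutral amine nitrogen that keeps its methyl group. The acetyl and cyanomethyl groups now stand on neighbouring ring carbons, C7 and C6, both drawn as stereocentres. The transition state of this step is exo, with the carbonyl of the acetyl group s-cis to the C7-N2 double bond. The geometries come from B3LYP-D3(BJ)/def2-SVP; the barriers, electronic energies in the gas phase, count from the complex of the two partners. Counted from the separated molecules this step's barrier at M06-2X/def2-TZVP is 1.2 kcal/mol: the two first bind to a complex 7.7 kcal/mol below them, and it is from that complex that the climb to the saddle point starts; so the barriers here count from it. -0.2 kcal/mol: by so much this step's barrier moves from M06-2X/def2-TZVP, 8.9 kcal/mol, to ωB97M-V/def2-TZVP, 8.7 kcal/mol. Eight of ten of the 308 steps of its class computed alike show a move between -0.6 kcal/mol and +0.2 kcal/mol, with a median of -0.3 kcal/mol: this step lies inside that span. Between M06-2X/def2-TZVP and ωB97M-V/def2-TZVP the class's median move is small, -0.3 kcal/mol: on a next step of this class computed alike it is the allowance that counts: 0.5 kcal/mol around the barrier at M06-2X/def2-TZVP with the median added, as in eight of ten or more of these steps. This step's own sum, 8.6 kcal/mol, misses its barrier at ωB97M-V/def2-TZVP by 0.1 kcal/mol: within the allowance; taken as it is, the barrier at M06-2X/def2-TZVP misses that at ωB97M-V/def2-TZVP by 0.2 kcal/mol; this step is one of the 308 steps counted.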